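`CO[C:1]1=[CH:9][CH2:2][S:10](=O)(=O)[CH2:6][CH:8]=[CH:5]1>>CO/[C:1]([CH:9]=[CH2:2])=[CH:5]/[CH:8]=[CH2:6].O=[S:10]=O`

`N#C[C:1]1=[CH:9][CH2:2][S:10](=O)(=O)[CH2:6][CH:8]=[CH:5]1>>N#C/[C:1]([CH:9]=[CH2:2])=[CH:5]/[CH:8]=[CH2:6].O=[S:10]=O`

Taken from left to right as drawn, the one reaction is a cheletropic loss of sulfur dioxide from a 2,7-dihydrothiepine 1,1-dioxide to a hexa-1,3,5-triene whose middle double bond is cis along the chain and so is the other.

Both the methoxy member and the cyano member have the same ring on the left-hand side and the same change of bonds. That left-hand side is a single molecule: a seven-membered ring of six carbon atoms and S10, which carries two oxygen atoms. The ring has double bonds between C1 and C9 and between C5 and C8, and the methylene carbons C2 and C6 are each joined to S10. The right-hand side has two molecules: sulfur dioxide, which contains S10, and an open chain of six carbon atoms in the sequence C2, C9, C1, C5, C8, C6. C2-S10 and C6-S10 break. C2-C9, C1-C5 and C8-C6 each rise to a double bond, while C9-C1 and C5-C8 each drop to a single bond. The one group that is changed stands on C1: a methoxy group in the methoxy member, a cyano group in the cyano member. On the left-hand side, C1 is a ring carbon bonded to C9 and C5; on the right-hand side, it is an inner carbon of the chain, bonded to the same two atoms. The group therefore sits on an atom whose two chain bonds change. C1 belongs to neither broken bond: C9 stands between it and C2, and C5 and C8 stand between it and C6.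

Only the medium changes; the reaction energies stay electronic and at B3LYP-D3(BJ)/def2-SVP; a reaction energy is, for both members, the difference between the separate, relaxed molecules of the two sides, left-hand side subtracted from right-hand side; two reaction energies within 1.0 kcal/mol of each other are too close to call; otherwise the more negative one is named as the lower; reactants and products keep their gas-phase structures, and the solvent model is applied to these in a single-point calculation. In the gas phase the reaction energy of the methoxy member is 11.7 kcal/mol and that of the cyano member 8.8 kcal/mol; the cyano member's reaction energy is the lower of the two, by 2.9 kcal/mol. The methoxy member's reaction energy in a conductor-like polarizable continuum model of acetonitrile amounts to 14.6 kcal/mol, the cyano member's to 11.6 kcal/mol; the difference comes to 3.0 kcal/mol, and the lower value belongs to the cyano member. Run the cyano member's reaction forwards and the methoxy member's backwards, on paper: the energy of that exchange is the cyano member's reaction energy less the methoxy member's. Between the gas phase and the conductor-like model of acetonitrile the shifts in reaction energy are +2.9 kcal/mol for the methoxy member, +2.8 kcal/mol for the cyano member: the difference goes from -2.9 kcal/mol to -3.0 kcal/mol, a change of 0.1 kcal/mol. For this class the count runs over 128 pairs, which draw on 92 reactions: the median shift of a reaction energy is 3.0 kcal/mol in size, the median change of a difference 0.4 kcal/mol; eight in ten differences change by 0.7 kcal/mol or less; a lower member can be named in the gas phase in 82 pairs: in the conductor-like model of acetonitrile the same member is lower in 70, the other in none, and the call is too close in 12; that count includes this pair. Given a further pair from this class, take the difference in the conductor-like model of acetonitrile to be its value in the gas phase: within 0.7 kcal/mol of that value eight times out of ten; of the 82 ranked pairs the ranking survives in 70; for a single reaction energy the median shift is 3.0 kcal/mol, two times the difference's 0.4 kcal/mol or more; whether the continuum model is right in itself, these counts do not say. The rule, applied to this pair, misses by 0.1 kcal/mol, within the 0.7 kcal/mol allowed; the ranking is the same both times: the cyano member lies lower in the gas phase and in the conductor-like model of acetonitrile.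

How often such an estimate holds was counted on some computed cases of the class; for further cases it may hold less often.

The gas-phase reaction energies are better taken from ωB97M-V/def2-TZVP, which on the same geometries gives +20.5 kcal/mol for the methoxy member and +17.0 kcal/mol for the cyano member.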